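`[O:1]=[CH2:7].[H]/N=[CH:6]\[O:4]C(C)=O`

Start with the groups on the reacting atoms: formaldehyde has two hydrogens on C7, and in the other molecule C6 bears one hydrogen and an imine nitrogen with a hydrogen of its own, while O4 links C6 to an acetyl group: `[O:1]=[CH2:7].[H]/N=[CH:6]\[O:4]C(C)=O>>[H]/N=[CH:6]\[O:1][CH2:7][O:4]C(C)=O`. What changes in this step is this: two carbon-oxygen bonds form, a carbon-oxygen bond breaks and a carbon-oxygen double bond becomes a single bond; the class of this step holds steps that start from two molecules, taken from a public data set and computed anew, that share one pattern of such changes with it. In the steps of one class the same bonds change and the same ones share an atom; the members have at most 10 non-hydrogen atoms.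

Formaldehyde brings its carbon-oxygen double bond, C7-O1, to the step. The second molecule is a short open chain that runs from the imine nitrogen through C6 and O4 to the acetyl carbonyl carbon, with a methyl group on that carbon. Both molecules are neutral as drawn. O4 changes partners: C6-O4 breaks and C7-O4 forms, so the acetyl group passes from C6 to C7 with O4 still attached to it. In the same step C6-O1 forms, and C7-O1 drops to a single bond. At the saddle point the reacting atoms O1, C7, O4 and C6 form a ring of four atoms. The product is one open chain with a new stretch from C6 through O1 and C7 to O4: C7 is now a methylene carbon between two oxygens, and C6 bears O1 in place of O4.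

Counted from the separated molecules: electronic energies, gas phase, geometries from B3LYP-D3(BJ)/def2-SVP throughout. The barrier of this step: 50.7 kcal/mol at M06-2X/def2-TZVP; 48.8 kcal/mol at ωB97M-V/def2-TZVP; the move, -1.9 kcal/mol. Eight of ten of the 102 steps of its class computed alike show a move between -3.4 kcal/mol and -1.1 kcal/mol, with a median of -2.1 kcal/mol: this step lies inside that span. For a next step computed alike expect the barrier at ωB97M-V/def2-TZVP within 1.3 kcal/mol of its barrier at M06-2X/def2-TZVP plus the class's median: it held in eight of ten or more of these steps. Taken as it is, this step's barrier at M06-2X/def2-TZVP misses the one at ωB97M-V/def2-TZVP by 1.9 kcal/mol; adding the median gives 48.6 kcal/mol and leaves 0.2 kcal/mol: within the allowance. The 102 steps counted include this step.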